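Which bonds have to be made and broken in `CCc1ccc([C:4]2=[CH:9][C:3](=[O:6])[C:2](=[O:1])[O:10]2)cc1>>CCc1ccc([C:4]([CH:9]=[C:3]=[O:6])=[O:10])cc1.[C-:2]#[O+:1]`? O10-C2 and C2-C3 break, and no bond forms between atoms that were apart. Both broken bonds end at C2, so the ring opens at two places and C2 departs with O1 as carbon monoxide, `[C-]#[O+]`.

What does the ring offer as drawn? It has five atoms: O10, C2, C3, C9 and C4. C2 and C3 are neighbouring carbonyl carbons, with O1 on C2 and O6 on C3. C4 and C9 share the ring double bond. C9 carries one hydrogen, C4 carries the para-ethylphenyl group, and O10 links C4 to C2.

What is left of the ring once C2 has gone? O10 keeps C4 as its one partner, and O10-C4 rises to a double bond: C4 becomes a ketone carbon next to the aryl ring. C9-C4 drops to a single bond. C3-C9 rises to a double bond, and C3 then carries double bonds on both sides, to C9 and to O6, which is the ketene of `CCc1ccc([C:4](=[O:10])[CH:9]=[C:3]=[O:6])cc1`. C3-O6 is drawn double on both sides of the arrow. C2-O1, drawn double in the ring, ends as the triple bond of carbon monoxide.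

Do these changes need one step or several? All of them belong to one step, with a single saddle point between the ring and the two products.

How high is that saddle point? Each number in a solvent rests on single points at the gas-phase geometries, in electronic energy at B3LYP-D3(BJ)/def2-SVP, and is set against the gas phase; the barrier is counted from the minimum at the reactant end of the path; up to 0.5 kcal/mol counts as about the same. In the calculation, the loss of C2 and O1 from the ring carries a barrier of 28.8 kcal/mol in the gas phase.

With the conductor-like model, acetonitrile raises the barrier by 3.5 kcal/mol; toluene raises it by 1.9 kcal/mol. With SMD, acetonitrile raises the barrier by 4.7 kcal/mol; toluene raises it by 3.0 kcal/mol. The two continuum models part most for acetonitrile: SMD gives a barrier 1.2 kcal/mol higher than the conductor-like model.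

The charges are IAO charges. The labelled atoms are the ring atoms O10, C2, C3, C9 and C4 and the two carbonyl oxygens O1 and O6, and the bonds that change at them are O10-C2, C2-C3, O10-C4, C2-O1, C3-C9, C9-C4 and C3-O6. At the transition state the labelled atoms bear about as much charge, signs aside, as at the reactant end of the path. Of every 100 steps computed alike whose labelled atoms bear about as much charge, signs aside, at the transition state, acetonitrile in the conductor-like model lowers the barrier in 51, leaves it about the same in 33 and raises it in 16: this step is one of the 16 with the higher barrier; in SMD acetonitrile raises this step's barrier.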